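How far along its path from reactant to product does the saddle point of this step lie, and where does that place the step among others of its class? The answer starts at the reactant end of the path, before any bond has started to change, with the reaction as drawn: `C/[CH:5]=[CH:2]/[CH:7]=[CH:3]\[C:8](c1cccnc1)=[C:9]=O>>C[C@@H:5]1[CH:2]=[CH:7][CH:3]=[C:8](c2cccnc2)[C:9]1=O`. The step drawn here, read from left to right, is a six-electron ring closure of a dienylketene to a cyclohexa-2,4-dienone.

The reactant `C/[CH:5]=[CH:2]/[CH:7]=[CH:3]\[C:8](=[C:9]=O)c1cccnc1` is an open chain. Its six reacting atoms run in the order C5, C2, C7, C3, C8, C9. C5 and C2 share a double bond, C7 and C3 share another, and a single bond joins C2 to C7. C3 is singly bonded to C8, and C8 is doubly bonded to C9, which carries a doubly bonded oxygen: that stretch from C8 to the oxygen is the ketene. The atoms C5 and C9 stand at the two ends of this run, and as drawn they share no bond.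

The product `C[C@@H:5]1[CH:2]=[CH:7][CH:3]=[C:8](c2cccnc2)[C:9]1=O` is a ring of six carbon atoms with one ketone group. One bond forms: C9-C5 closes the ring. None breaks, and five further bonds change order. C8-C3 rises to a double bond, and C7-C2 rises to a double bond. C9-C8 drops to a single bond, C3-C7 drops to a single bond, and C2-C5 drops to a single bond. The carbon-oxygen double bond at C9 stands in both structures, and in the product C9 is a ketone carbon bonded to C5 and C8.

Two of the reacting atoms carry a group beyond hydrogen or oxygen. C5 bears a methyl group and one hydrogen, and the double bond C2-C5 is drawn trans, with the methyl group and C7 on opposite sides. C8 bears a pyridine ring, joined through a ring carbon that is separated from the ring nitrogen by one carbon, and C8 has no hydrogen. C2, C7 and C3 each bear one hydrogen. The double bond C3-C7 is drawn cis, with C2 and C8 on the same side. In the product C5 is a saturated stereocentre carrying hydrogen, the methyl group, C2 and C9, drawn as one configuration, and the pyridine ring stays on C8. The methyl group and the pyridine ring thus stand on the two ring atoms next to the ketone carbon C9.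

Counted from the minimum at the reactant end of the path, the energies are electronic, at B3LYP-D3(BJ)/def2-SVP in the gas phase; how far a bond has come is measured by the share made of its change in Wiberg bond order from end to end of the path. The barrier comes to 5.4 kcal/mol, the reaction energy to -30.1 kcal/mol. The saddle point has C9-C5 at 2.25 Å (bond order 0.25). There the forming bond has come 26% of its way; in its class, 138 steps computed alike, the median is 27% and eight of ten lie between 25% and 29%: this step lies at the lower edge of that span, within a point of its end. Of these steps the half with a reaction energy of -29.2 kcal/mol or under has its saddle points at a median of 25%, the other half at 28%: in this class the bonds have come less far at the saddle points of the more downhill steps; this step is of the more downhill half. Taken class by class, 159 classes computed alike: the classes' saddle points lie at a median of 26% in the third with the most downhill median reaction energies (-108.0 kcal/mol to -34.6 kcal/mol), 39% in the middle third, 51% in the third at the uphill end (-9.5 kcal/mol to +38.3 kcal/mol); this step's class, at -29.2 kcal/mol, belongs to the middle third; for related steps textbooks know this direction, the more downhill the earlier the saddle point, as the Hammond postulate. A next step of this step's class has 2 points to allow for around the class's median: eight of ten or more of its steps keep within that; less far the more downhill that next step is.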